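Which bonds are new and which are gone, reading from left to right, in the step `COC(=O)[C:6]1([C:8](=[O:7])[N-:2][N+:5](C)(C)C)CC1>>COC(=O)[C:6]1([N:2]=[C:8]=[O:7])CC1.C[N:5](C)C`? On the left, C6 is a member of a cyclopropane ring, whose other two atoms are methylene carbons, and it carries a methyl ester group as well as the acyl carbon C8. C8 holds the carbonyl oxygen O7 and the nitrogen N2, which bears a formal negative charge and is bonded to N5, a nitrogen with a formal positive charge and three methyl groups. The step drawn here, read from left to right, is a Curtius-type rearrangement of an N-acyl aminimide, the carbon group passing from the acyl carbon to nitrogen as the tertiary amine leaves. The left side is one molecule, `COC(=O)[C:6]1([C:8](=[O:7])[N-:2][N+:5](C)(C)C)CC1`, whose two opposite formal charges cancel. The right side holds two neutral molecules. One is the isocyanate `COC(=O)[C:6]1([N:2]=[C:8]=[O:7])CC1`, which has the isocyanate group on C6 beside the methyl ester group. The other is trimethylamine, `C[N:5](C)C`, in which N5 bears no formal charge. The new bond between heavy atoms is C6-N2: C6-N2 forms. C6-C8 breaks. N2-N5 breaks. C8-N2 rises to a double bond. On the right, C8 is bonded to N2 and O7 alone, and N2, bonded to C6 and C8, bears no formal charge. Reaction energies are differences between the separate, relaxed molecules of the two sides; one set of geometries, optimised at B3LYP-D3(BJ)/def2-SVP, serves both levels; electronic energies in the gas phase are used throughout. At B3LYP-D3(BJ)/def2-SVP this step's reaction energy is -18.4 kcal/mol; at ωB97M-V/def2-TZVP it is -15.1 kcal/mol, a shift of +3.3 kcal/mol. In this class, with 33 steps counted, the median shift is +3.1 kcal/mol, with eight of ten between +2.3 kcal/mol and +3.3 kcal/mol; among those counted, this step lies at the upper end of that span. Given a further step of the class, add 3.1 kcal/mol to its reaction energy at B3LYP-D3(BJ)/def2-SVP to estimate the one at ωB97M-V/def2-TZVP; 0.8 kcal/mol is the margin, as far as that span reaches from the median; that margin is on the change of level alone. Worked on this step, -18.4 kcal/mol plus 3.1 kcal/mol makes -15.3 kcal/mol; the value computed at ωB97M-V/def2-TZVP is -15.1 kcal/mol; the two values lie 0.2 kcal/mol apart, inside the margin; the rule aside, 3.3 kcal/mol separates the value at B3LYP-D3(BJ)/def2-SVP from the value at ωB97M-V/def2-TZVP.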